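In `c1coc([C:3]([CH:7]=[CH2:8])=[O:5])c1.C1C[CH:6]=[CH:2]O1>>c1coc([C:3]2=[CH:7][CH2:8][C@@H:2]3OCC[C@@H:6]3[O:5]2)c1`, C8-C2 and O5-C6 have to be made and no bond has to be broken outright, but what else changes, and how far does the barrier depend on the kind of calculation?

The step drawn here, read from left to right, is a hetero-Diels-Alder reaction of a heterodiene with an alkene.

Four other bonds change their order, and the structures show which ones. The heterodiene is `[CH2:8]=[CH:7][C:3](=[O:5])c1ccco1`, a vinyl ketone. O5 is the carbonyl oxygen on C3, and C3 also bears a furan ring, attached through the ring carbon next to the furan oxygen. C3 is joined to C7, and C7 is double-bonded to the terminal methylene carbon C8. The alkene is `[CH:6]1=[CH:2]OCC1`, a five-membered cyclic enol ether whose double bond joins C2 and C6. C2 bears the ring oxygen and one hydrogen; C6 bears a ring methylene group and one hydrogen.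

C8 bonds to C2, the carbon with the ring oxygen, and O5 bonds to C6, the carbon with the ring methylene group. C3-O5, C8-C7 and C2-C6 each drop to a single bond, and C7-C3 rises to a double bond. At the saddle point the reacting atoms form a ring of six atoms, and the transition state is exo.

The product `[CH:7]1=[C:3](c2ccco2)[O:5][C@H:6]2CCO[C@H:2]2[CH2:8]1` holds a new six-membered ring containing one oxygen, O5, and this ring is fused to the five-membered ring along C2-C6. The furan ring stays on C3, which now carries the new double bond to C7, and C2 and C6 are now stereocentres.

Counted from the separated molecules: electronic energies, gas phase, geometries from B3LYP-D3(BJ)/def2-SVP throughout.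

The barrier of this step: 25.4 kcal/mol at B3LYP/def2-SVP; 17.9 kcal/mol at B3LYP-D3(BJ)/def2-SVP; the move, -7.5 kcal/mol.

That move has a median of -7.4 kcal/mol in its class (153 steps computed alike) and runs from -8.5 kcal/mol to -6.5 kcal/mol in eight of ten: this step lies inside that span.

For a next step of this class computed alike: add the class's median to the barrier at B3LYP/def2-SVP and allow for 1.1 kcal/mol: in eight of ten or more of these steps the sum lay that near the barrier at B3LYP-D3(BJ)/def2-SVP.

For this step too the sum came within the allowance: 18.0 kcal/mol, 0.1 kcal/mol from its barrier at B3LYP-D3(BJ)/def2-SVP; with nothing added the two barriers lie 7.5 kcal/mol apart; this step is itself among the 153 steps counted.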